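Look at the groups on the reacting atoms in `C[N+:3](C)([C@@H:9](CCC(F)F)[CH3:1])[O-:5]>>FC(F)CC[CH:9]=[CH2:1].C[N:3](C)[OH:5]`: N3 carries two methyl groups, O5 and C9, and C9 carries C1, a methyl carbon that holds H1, along with a chain of two methylene groups ending in a difluoromethyl group. As drawn, from left to right, this step is a Cope elimination. What is the molecule on the left? You are looking at one neutral amine oxide, `[CH3:1][C@H:9](CCC(F)F)[N+:3](C)(C)[O-:5]`, with a formal positive charge on N3 and a formal negative charge on O5. What do you find on the right? You find two uncharged molecules: the alkene `[CH2:1]=[CH:9]CCC(F)F`, whose double bond joins C1 and C9 at one end of the chain, and the hydroxylamine `C[N:3](C)[OH:5]`, whose oxygen O5 bears the former H1. Which bonds are new on the right? H1-O5 forms, and C1-C9 rises to a double bond. And which are gone? H1-C1 breaks, and C9-N3 breaks. What becomes of C9 as you read across? You can see that this stereocentre on the left is an alkene carbon on the right, with one hydrogen and the chain still on it. One set of geometries, optimised at B3LYP-D3(BJ)/def2-SVP, serves both levels; the energies are electronic, in the gas phase; each reaction energy is taken between the separate, relaxed molecules of the two sides. For this step the calculation gives a reaction energy of 0.5 kcal/mol at B3LYP/def2-SVP and of 9.3 kcal/mol at B3LYP-D3(BJ)/def2-SVP: a shift of +8.8 kcal/mol. Among the 81 steps counted for this class, shifts run from +6.8 kcal/mol to +10.5 kcal/mol in eight cases of ten, with a median of +8.3 kcal/mol; this step is among those counted and lies inside that span. Given a further step of the class, the class's rule gives that step's reaction energy at B3LYP-D3(BJ)/def2-SVP as the one at B3LYP/def2-SVP plus 8.3 kcal/mol, allowing 2.2 kcal/mol, that span's farthest reach from its median; the margin tells how well the one level can stand in for the other in this class, not how accurate either is. Applied to this step, the rule turns 0.5 kcal/mol into 8.8 kcal/mol (plus 8.3 kcal/mol); at B3LYP-D3(BJ)/def2-SVP the calculation gives 9.3 kcal/mol, a gap of 0.5 kcal/mol, inside the margin; if the 8.3 kcal/mol is left out, the gap comes to 8.8 kcal/mol.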